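The bonds to be made in `N#C[C:8]([CH:3]=[CH2:1])=[CH2:9].COC[CH:4]=[S:7]>>COC[C@H:4]1[CH2:1][CH:3]=[C:8](C#N)[CH2:9][S:7]1` are C1-C4 and C9-S7. As drawn, from left to right, this step is a hetero-Diels-Alder reaction of a diene with a thiocarbonyl compound. The diene `[CH2:1]=[CH:3][C:8](=[CH2:9])C#N` is a chain of four carbons, C1, C3, C8 and C9, with the double bonds C1-C3 and C8-C9 at its two ends. C1 and C9 are methylene ends, C3 bears one hydrogen, and C8 bears the cyano group. The thiocarbonyl compound `COC[CH:4]=[S:7]` has a double bond C4-S7, and C4 bears one hydrogen and a methoxymethyl group. C1-C4 forms between one methylene end of the diene and the thiocarbonyl carbon, and C9-S7 forms between the other methylene end and the sulfur. In the same step, C1-C3, C8-C9 and C4-S7 each drop to a single bond, and C3-C8 rises to a double bond. The transition state is exo, with methoxymethyl as the reference group, and its reacting atoms form a ring of six atoms. The product `COC[C@H:4]1[CH2:1][CH:3]=[C:8](C#N)[CH2:9][S:7]1` contains a new six-membered ring with one sulfur atom. In it, C4 is a stereocentre bearing hydrogen and the methoxymethyl group, and the cyano group stands on the new double bond at C8. B3LYP-D3(BJ)/def2-SVP for energies, geometries and harmonic frequencies alike, ideal gases at 298.15 K and 1 atm each; in this class two molecules meet at the saddle point, and barriers count from the separated molecules. To reach a free energy of activation the electronic barrier is corrected for zero-point energy, for thermal enthalpy and, through minus the temperature times its change, for entropy. This step shows 2.3 kcal/mol as electronic barrier and 16.5 kcal/mol in free energy, hence a correction of +14.2 kcal/mol. +13.3 kcal/mol is the entropy term by itself: where two molecules moved and turned freely, one unit does so at the saddle point, and the rest has become vibration. Counted over 148 of the class's steps, the correction has a median of +14.7 kcal/mol; the middle four fifths reach from +13.8 kcal/mol to +15.8 kcal/mol; the step told here lies inside that range. The rule to carry over: electronic barrier plus 14.7 kcal/mol gives the barrier in free energy, within 1.1 kcal/mol for at least four in five counted steps. 2.3 kcal/mol plus 14.7 kcal/mol makes 17.0 kcal/mol; computed: 16.5 kcal/mol; the gap, 0.5 kcal/mol, lies inside the margin.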